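`N#C/[CH:2]=[CH:7]/[CH:4]=[CH2:9].O=C(C(F)(F)F)[CH:5]=[CH2:6]`

Six atoms make up the ring in which the bonds change: C2, C7, C4 and C9 from the diene, C5 and C6 from the dienophile. The cyano reaction is the drawing to keep in mind: `N#C/[CH:2]=[CH:7]/[CH:4]=[CH2:9].O=C(C(F)(F)F)[CH:5]=[CH2:6]>>N#C[C@H:2]1[CH:7]=[CH:4][CH2:9][C@H:5](C(=O)C(F)(F)F)[CH2:6]1`. Going round that ring, C9-C5 forms and C2-C6 forms; these are the two new bonds, and they tie the two molecules to each other. Inside the diene, C9-C4 drops to a single bond, C7-C2 drops to a single bond and C4-C7 rises to a double bond. In the dienophile, C5-C6 drops to a single bond.

The dienophile `[CH2:6]=[CH:5]C(=O)C(F)(F)F` is common to all four members. C6 is its methylene end, and C5 carries the carbonyl group, with the trifluoromethyl group attached to the carbonyl carbon. The diene is what changes. Its C9 end is a methylene end in every member, and its C2 end carries the group that varies: cyano in `[CH2:9]=[CH:4]/[CH:7]=[CH:2]/C#N`, methyl in `[CH2:9]=[CH:4]/[CH:7]=[CH:2]/C`, nitro in `[CH2:9]=[CH:4]/[CH:7]=[CH:2]/[N+](=O)[O-]`, chloro in `[CH2:9]=[CH:4]/[CH:7]=[CH:2]/Cl`. Keep the position straight: the varied group sits directly on a reacting atom, at the diene end that takes up C2-C6, three bonds along the diene chain from C9. In the cyano product `N#C[C@H:2]1[CH:7]=[CH:4][CH2:9][C@H:5](C(=O)C(F)(F)F)[CH2:6]1`, C2 is a ring carbon joined to C7, C6, its group and one hydrogen. C5 is joined to C9, C6, the carbonyl carbon and one hydrogen, C6 stands between those two, and C7 and C4 hold the double bond of the ring.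

Two ways to sort the members from the drawings alone. By the atom attached to C2: carbon in cyano and methyl, nitrogen in nitro, with a formal positive charge on that nitrogen and a formal negative charge on one oxygen, and chlorine in chloro. By what the group contains: cyano and nitro have a multiple bond inside the group, while methyl and chloro have only single bonds. Open questions: how high is the barrier for each group, and which members stand side by side? Does the reaction energy change from member to member along with it?

Time for energies. Energies are given in electronic energy at ωB97M-V/def2-TZVP//B3LYP-D3(BJ)/def2-SVP in the gas phase, unless something else is named, and a barrier is counted from the separated molecules. The members are compared by their exo transition states, and the endo ones are left out. Start with the two carbon-bound groups: the barrier in electronic energy above the separated molecules at ωB97M-V/def2-TZVP//B3LYP-D3(BJ)/def2-SVP in the gas phase for the methyl member, 14.5 kcal/mol, is lower than that for the cyano member, 16.5 kcal/mol. Now the nitrogen-bound and chlorine-bound pair: the barrier in electronic energy above the separated molecules at ωB97M-V/def2-TZVP//B3LYP-D3(BJ)/def2-SVP in the gas phase for the nitro member, 15.5 kcal/mol, and that for the chloro member, 15.4 kcal/mol, are about the same. Over all four members the calculation gives a range of 2.0 kcal/mol between the lowest and the highest value of the barrier in electronic energy above the separated molecules at ωB97M-V/def2-TZVP//B3LYP-D3(BJ)/def2-SVP in the gas phase in the series. Beside that spread stands a range of 2.9 kcal/mol between the lowest and the highest value of the barrier in electronic energy above the separated molecules at B3LYP-D3(BJ)/def2-SVP in the gas phase in the series.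

Next quantity, the reaction energy, for the whole ring closure. In rising order of the reaction energy in electronic energy between the separate, relaxed molecules of the two sides at ωB97M-V/def2-TZVP//B3LYP-D3(BJ)/def2-SVP in the gas phase: the chloro member, -48.1 kcal/mol, and the nitro member, -47.8 kcal/mol, about the same; the methyl member, -45.3 kcal/mol; the cyano member, -43.7 kcal/mol.

Now the saddle point itself, and the two new bonds. Bond orders are Wiberg bond orders in the IAO basis, at B3LYP-D3(BJ)/def2-SVP. The transition state is early in all four members. Which of the two new bonds has come further in each member? Cyano comes up in the usual sequence: C9-C5 has covered 29% of the way to its product bond order at the transition state of the cyano member, and C2-C6 has covered 43% of the way to its product bond order. Methyl next. At the transition state of the methyl member, C2-C6 is further along than C9-C5. The figures for this member: C2-C6 has covered 46% of the way to its product bond order at the transition state of the methyl member, and C9-C5 has covered 24% of the way to its product bond order. Then nitro: C2-C6 is further along than C9-C5 at the transition state of the nitro member. In figures, C2-C6 has covered 42% of the way to its product bond order at the transition state of the nitro member, and C9-C5 has covered 27% of the way to its product bond order. Chloro closes the round: at the transition state of the chloro member, C9-C5 is less advanced than C2-C6. In figures, C2-C6 has covered 45% of the way to its product bond order at the transition state of the chloro member, and C9-C5 has covered 24% of the way to its product bond order.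

One figure per member for the pair of new bonds, cyano and methyl: on average the two forming bonds stand at 36% of their change in bond order at the transition state of the cyano member; on average the two forming bonds stand at 35% of their change in bond order at the transition state of the methyl member. The nitro and chloro counterparts: on average the two forming bonds stand at 34% of their change in bond order at the transition state of the nitro member; on average the two forming bonds stand at 35% of their change in bond order at the transition state of the chloro member. Last question for these notes: how evenly do the two new bonds change across the four members? In rising order of the synchronicity at the transition state: the methyl member, 0.68, and the chloro member, 0.70, about the same; the nitro member, 0.78, and the cyano member, 0.82, about the same.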